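In `C[C@@H:3]1[C:1](=O)[CH:4]=[C:6]1c1c(F)c(F)c(F)c(F)c1F>>C/[CH:3]=[C:6](/c1c(F)c(F)c(F)c(F)c1F)[CH:4]=[C:1]=O` C1-C3 breaks, and no bond forms between atoms that were apart. As drawn, C1-C4 rises to a double bond, C6-C3 rises to a double bond, and C4-C6 drops to a single bond. The four-membered ring of the reactant opens to a chain that ends in a ketene. C1 keeps its oxygen, C3 keeps its methyl group, and C4 keeps its hydrogen.

This case sets two reactions side by side that differ in one group. The pentafluorophenyl member carries that group on C6, and `C[Si](C)(C)O[C:6]1=[CH:4][C:1](=O)[C@@H:3]1C>>C[Si](C)(C)O/[C:6](=[CH:3]/C)[CH:4]=[C:1]=O` is the same opening with a trimethylsiloxy group on that atom. The ring, the methyl group and the carbonyl oxygen stay as they were in the exchange. C6 gains and loses no neighbour in the opening, and it stands next to C3, which loses one.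

The open questions are plain. How high is the barrier in each member? How far has C1-C3 travelled at each transition state? What charge does C3 carry there, and where does each path end?

For the energies, what follows is electronic energy at ωB97M-V/def2-TZVP on geometries from B3LYP-D3(BJ)/def2-SVP in the gas phase wherever nothing else is named, with each barrier counted from the reactant at its lowest located minimum. In the calculation, from the pentafluorophenyl member to the trimethylsiloxy member the barrier in electronic energy above the reactant at its lowest located minimum at ωB97M-V/def2-TZVP//B3LYP-D3(BJ)/def2-SVP in the gas phase goes down by 3.1 kcal/mol, from 33.7 kcal/mol to 30.6 kcal/mol. For comparison, the barrier in electronic energy above the reactant at its lowest located minimum at B3LYP-D3(BJ)/def2-SVP in the gas phase for the trimethylsiloxy member, 27.2 kcal/mol, is lower than that for the pentafluorophenyl member, 30.7 kcal/mol.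

Now the two transition states, where by bond order is meant the Wiberg bond order in the IAO basis, by charge the IAO charge, at B3LYP-D3(BJ)/def2-SVP. The bond to ask about next is C1-C3, the one marked for breaking in both drawings, along with the carbon that keeps the carbonyl oxygen. The two members are about the same in the share of its change in bond order that C1-C3 has made and the charge on C1, all at the transition state.

Where does the step end for each member? As computed, the reaction energy in electronic energy between the separate, relaxed molecules of the two sides at ωB97M-V/def2-TZVP//B3LYP-D3(BJ)/def2-SVP in the gas phase for the pentafluorophenyl member, 1.3 kcal/mol, is lower than that for the trimethylsiloxy member, 4.1 kcal/mol.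

The other end of the breaking bond is C3, the ring atom joined to C6, where the group stands. At that atom, the charge on C3 at the transition state of the trimethylsiloxy member, -0.24 e, is more negative than that at the transition state of the pentafluorophenyl member, -0.19 e.

Does the charge on C3 go along with the barrier in this pair?

In this pair the lower barrier in electronic energy above the reactant at its lowest located minimum at ωB97M-V/def2-TZVP//B3LYP-D3(BJ)/def2-SVP in the gas phase goes with the more negative charge on C3 at the transition state.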